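`FC(F)(F)c1ccc([C:9]2=[CH:7][C@H:8]3O[C@@H:5]2[CH:2]=[CH:1]3)cc1`

The carbon C9 carries a phenyl ring with a trifluoromethyl group para to C9, and C7, its partner in the double bond, carries a hydrogen. C5 and C8 are the two bridgehead carbons, each bonded to the bridging oxygen. C5 stands next to the aryl-bearing C9, and C8 stands next to C7. C1 and C2, joined by the other double bond, carry hydrogen alone.

The step as drawn is `FC(F)(F)c1ccc([C:9]2=[CH:7][C@H:8]3O[C@@H:5]2[CH:2]=[CH:1]3)cc1>>FC(F)(F)c1ccc(-[c:9]2[cH:7][cH:8]o[cH:5]2)cc1.[CH:1]#[CH:2]`. Across the arrow, C8-C1 breaks and C5-C2 breaks. The atoms C1 and C2 leave as the alkyne, and the remaining ring, with C5, C7, C8, C9 and the oxygen, is the furan.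

As drawn, from left to right, this step is a retro-Diels-Alder loss of an alkyne from a 7-oxanorbornadiene to a furan.

Where do the energies of this step come from? The saddle point and the minima on both sides were optimised at B3LYP-D3(BJ)/def2-SVP in the gas phase, and every other level named here is a single point on those geometries. Three questions stand open: how high is the barrier at the level of the geometry, what do the other levels give for this saddle point, and how far does each stand from the first value?

What follows is electronic energy at B3LYP-D3(BJ)/def2-SVP in the gas phase wherever nothing else is named, with each barrier counted from the reactant at its lowest located minimum. The step has to cross a barrier of 36.8 kcal/mol in electronic energy above the reactant at its lowest located minimum at B3LYP-D3(BJ)/def2-SVP in the gas phase.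

What do the single points give? The first of them carries a barrier of 39.1 kcal/mol in electronic energy above the reactant at its lowest located minimum at B3LYP/6-31G(d)//B3LYP-D3(BJ)/def2-SVP in the gas phase. The second shows a barrier of 38.9 kcal/mol in electronic energy above the reactant at its lowest located minimum at B3LYP-D3(BJ)/6-31G(d)//B3LYP-D3(BJ)/def2-SVP in the gas phase. Three single points remain. The third brings a barrier of 43.5 kcal/mol in electronic energy above the reactant at its lowest located minimum at ωB97X-D/def2-SVP//B3LYP-D3(BJ)/def2-SVP in the gas phase. The fourth carries a barrier of 42.1 kcal/mol in electronic energy above the reactant at its lowest located minimum at ωB97X-D/def2-TZVP//B3LYP-D3(BJ)/def2-SVP in the gas phase. The fifth shows a barrier of 42.6 kcal/mol in electronic energy above the reactant at its lowest located minimum at ωB97X-D/6-311+G(d,p)//B3LYP-D3(BJ)/def2-SVP in the gas phase.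

Now the two sides of the arrow, taken in the same order of levels. The step as a whole has a reaction energy in electronic energy between the separate, relaxed molecules of the two sides at B3LYP-D3(BJ)/def2-SVP in the gas phase that comes to 15.1 kcal/mol. The first single point gives a reaction energy in electronic energy between the separate, relaxed molecules of the two sides at B3LYP/6-31G(d)//B3LYP-D3(BJ)/def2-SVP in the gas phase that comes to 12.9 kcal/mol. The second gives a reaction energy in electronic energy between the separate, relaxed molecules of the two sides at B3LYP-D3(BJ)/6-31G(d)//B3LYP-D3(BJ)/def2-SVP in the gas phase that comes to 18.5 kcal/mol. The third brings a reaction energy in electronic energy between the separate, relaxed molecules of the two sides at ωB97X-D/def2-SVP//B3LYP-D3(BJ)/def2-SVP in the gas phase that comes to 19.2 kcal/mol. The fourth shows a reaction energy in electronic energy between the separate, relaxed molecules of the two sides at ωB97X-D/def2-TZVP//B3LYP-D3(BJ)/def2-SVP in the gas phase that comes to 15.3 kcal/mol. The fifth carries a reaction energy in electronic energy between the separate, relaxed molecules of the two sides at ωB97X-D/6-311+G(d,p)//B3LYP-D3(BJ)/def2-SVP in the gas phase that comes to 16.5 kcal/mol.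

That leaves the last question: how far does each single point stand from the level of the geometry, for the barrier? Going from B3LYP-D3(BJ)/def2-SVP to B3LYP/6-31G(d)//B3LYP-D3(BJ)/def2-SVP, in electronic energy in the gas phase, raises the barrier, counted from the reactant at its lowest located minimum, by 2.3 kcal/mol. Next in the order, going from B3LYP-D3(BJ)/def2-SVP to B3LYP-D3(BJ)/6-31G(d)//B3LYP-D3(BJ)/def2-SVP, in electronic energy in the gas phase, raises the barrier, counted from the reactant at its lowest located minimum, by 2.0 kcal/mol. For the third, going from B3LYP-D3(BJ)/def2-SVP to ωB97X-D/def2-SVP//B3LYP-D3(BJ)/def2-SVP, in electronic energy in the gas phase, raises the barrier, counted from the reactant at its lowest located minimum, by 6.6 kcal/mol. For the fourth, going from B3LYP-D3(BJ)/def2-SVP to ωB97X-D/def2-TZVP//B3LYP-D3(BJ)/def2-SVP, in electronic energy in the gas phase, raises the barrier, counted from the reactant at its lowest located minimum, by 5.3 kcal/mol. Finally, going from B3LYP-D3(BJ)/def2-SVP to ωB97X-D/6-311+G(d,p)//B3LYP-D3(BJ)/def2-SVP, in electronic energy in the gas phase, raises the barrier, counted from the reactant at its lowest located minimum, by 5.7 kcal/mol.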